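Start at the reactant end of the path, where every bond is still as drawn: `C/[N+:4]([O-:2])=[CH:8]/C#N.C[C:5](C)=[N:6]C(F)(F)F>>C[N:4]1[O:2][C:5](C)(C)[N:6](C(F)(F)F)[C@@H:8]1C#N`. As drawn, from left to right, this step is a 1,3-dipolar cycloaddition of a nitrone to an imine.

Take the nitrone, `C/[N+:4]([O-:2])=[CH:8]/C#N`, as a chemist draws it. N4 carries the positive charge and a methyl group. O2 is bonded to N4 and holds the negative charge. C8 is double-bonded to N4 and holds one hydrogen and the cyano group. The imine is `C[C:5](C)=[N:6]C(F)(F)F`: C5 has two methyl groups and a double bond to N6, and N6 carries the trifluoromethyl group.

On the right stands `C[N:4]1[O:2][C:5](C)(C)[N:6](C(F)(F)F)[C@@H:8]1C#N`, a ring of five atoms: N4, O2, C5, N6 and C8. Reading the two sides against each other, two bonds form, C8-N6 and O2-C5. C8-N4 drops to a single bond, and N6-C5 drops to a single bond. In the ring, C5 holds its two methyl groups, O2 and N6. C8 keeps the cyano group and has N4 and N6 as neighbours. No formal charge is left on N4 or O2 in the drawing.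

A few practical things stay open, and I take them as they come along the path.

What follows is electronic energy at B3LYP-D3(BJ)/def2-SVP in the gas phase, with each barrier counted from the complex of the two partners, wherever nothing else is named. The bond orders are of Wiberg's kind, in the IAO basis. The path runs in one stage.

The atoms to watch are O2 with C5, and C8 with N6. At 24% of the stretch of the path in which the bonds change, the electronic energy at B3LYP-D3(BJ)/def2-SVP in the gas phase is 18.9 kcal/mol above the complex of the two partners, with C8-N6 at 2.54 Å (bond order 0.07), O2-C5 at 2.22 Å (0.15).

Where does the transition state lie? The transition state lies at 57% of the stretch of the path in which the bonds change.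

How high is that top? The calculation gives a 27.3 kcal/mol barrier at B3LYP-D3(BJ)/def2-SVP in the gas phase, in electronic energy, above the complex of the two partners. Beside it stands a 28.1 kcal/mol barrier at ωB97M-V/def2-TZVP//B3LYP-D3(BJ)/def2-SVP in the gas phase, in electronic energy, above the complex of the two partners.

The transition state in the calculation is the exo one, with the reacting atoms in a ring of five atoms and the trifluoromethyl group on N6 pointing away from N4.

How far has the pair of forming bonds come at the transition state? The two forming bonds have made 44% of their change in bond order at the transition state, on average: by that measure (under 40% early, over 60% late) it is central; where it lies on the way, in per cent of the stretch, is another measure.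

What do the distances C8-N6 and O2-C5 look like at the top? At 57% of the stretch of the path in which the bonds change, the electronic energy at B3LYP-D3(BJ)/def2-SVP in the gas phase is 27.3 kcal/mol above the complex of the two partners, with C8-N6 at 2.14 Å (bond order 0.33), O2-C5 at 1.87 Å (0.49).

Where do C8-N6 and O2-C5 stand on the far side of the top? At 98% of that stretch the energy is 3.8 kcal/mol, with C8-N6 at 1.60 Å (bond order 0.87), O2-C5 at 1.49 Å (0.88). At 98% of that stretch the path is not yet at its end: the energy there lies 8.7 kcal/mol above the minimum at the product end of the path. The step has a -4.9 kcal/mol reaction energy at B3LYP-D3(BJ)/def2-SVP in the gas phase, in electronic energy, between the minima at the two ends of the path.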